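`N[O:7][C@@H:9](N)[CH2:1][CH3:3]`

In which ring of atoms do the bonds change? At the saddle point of this step, the reacting atoms C1, C3, C9 and O7 form a ring of four atoms. The step as drawn is `N[O:7][C@@H:9](N)[CH2:1][CH3:3]>>N[O:7][CH2:1][C@@H:9](N)[CH3:3]`.

In this step a carbon-carbon bond forms, a carbon-oxygen bond forms, a carbon-carbon bond breaks and a carbon-oxygen bond breaks; the steps of its class, steps that start from one molecule, taken from two public data sets and computed anew, all share this pattern of bonds between the same elements. Of a structure only the changing bonds, and which of them have an atom in common, decide on membership; 10 non-hydrogen atoms is the largest member's size.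

What is the starting molecule? It is a single neutral open-chain molecule, `[CH3:3][CH2:1][C@H:9](N)[O:7]N`. C9 is a stereocentre and bears a hydrogen, an amino group, O7 and C1. O7 is the oxygen of an aminooxy group and links C9 to a second amino nitrogen. C1 is a methylene carbon bonded to C9 and to C3, and C3 is a methyl carbon, the end of an ethyl group.

Which bonds change, and at which atoms? Two bonds break and two form. At C9, the bond C9-O7 breaks and the new bond C9-C3 forms. At C1, the bond C1-C3 breaks and the new bond C1-O7 forms.

What is new in the product, `[CH3:3][C@H:9](N)[CH2:1][O:7]N`? C9 now bears the methyl carbon C3 where O7 stood, beside its hydrogen and amino group. C1 is a methylene carbon that bears O7, and the aminooxy group now stands on it.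

B3LYP-D3(BJ)/def2-SVP, gas phase, for energies, geometries and harmonic frequencies alike; in this class one molecule passes through the saddle point, and both barriers count from the minimum at the reactant end of the path. To the electronic barrier is added the change in zero-point energy, the energy that a molecule's vibrations keep even at absolute zero. This step has an electronic barrier of 90.4 kcal/mol; with zero-point energy it stands at 85.9 kcal/mol: a correction of -4.5 kcal/mol. 92 of this class's steps give a median correction of -4.3 kcal/mol; their middle four fifths span -5.2 kcal/mol to -3.1 kcal/mol; the step told here lies inside that range. Taking 4.3 kcal/mol off the electronic barrier of each of these steps gave the one with zero-point energy to within 1.2 kcal/mol in at least four cases in five: the margin to keep. Here: 86.1 kcal/mol with the median correction, 85.9 kcal/mol by the calculation: 0.2 kcal/mol apart, inside the margin.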